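`CC(=O)N1[CH2:3][CH:6]=[C:8](C(=O)C(F)(F)F)[CH2:4]1`

The ring nitrogen carries an acetyl group and is bonded to the two saturated ring carbons, C3 and C4. C3 bears H3 and is joined to C6; C6 is double-bonded to C8; C8 bears the trifluoroacetyl group and is joined to C4, which bears H4. The reaction as drawn is `CC(=O)N1[CH2:3][CH:6]=[C:8](C(=O)C(F)(F)F)[CH2:4]1>>CC(=O)n1[cH:3][cH:6][c:8](C(=O)C(F)(F)F)[cH:4]1.[H][H]`. As drawn, from left to right, this step is a loss of dihydrogen from a five-membered ring (a 1,4-elimination across the ring). H3-C3 and C4-H4 break, and H3-H4 forms. In the product ring, C3-C6 and C8-C4 gain double-bond character, and C6-C8 drops to a single bond. The acetyl and trifluoroacetyl groups stay where they were.

From the structures one would expect the barrier to reflect the stretching of both carbon-hydrogen bonds that should come before H3-H4 forms. The forecaster expected the ring nitrogen to stabilise developing positive character at C3 and the trifluoroacetyl group to stabilise developing negative character at C4, a polarity that is probably mistaken, since that group can take up negative charge by conjugation from C3 but not from C4. The forecaster judged that the barrier should therefore lie somewhat below that of a carbocyclic analogue. The forecaster reasoned that this supposed polarisation should make H3-C3 the first bond to lengthen, and that H3-H4 should form only once H4 also begins to leave C4. The forecaster argued that a moderate driving force should place the transition state roughly midway. The whole event would run in one stage through one transition state.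

Energies and bond orders now come from the calculation. Here the level is B3LYP-D3(BJ)/def2-SVP in the gas phase, energies are told in electronic energy and a barrier is measured from the minimum at the reactant end of the path, save where something else is named. The charges are IAO charges and the bond orders are of Wiberg's kind, in the IAO basis.

Where does the transition state lie? The transition state lies at 37% of the stretch of the path in which the bonds change. The bonds to look at there are those around H3 and H4: the point at 37% of the stretch of the path in which the bonds change has an electronic energy at B3LYP-D3(BJ)/def2-SVP in the gas phase of 57.0 kcal/mol above the minimum at the reactant end of the path, with 1.09 Å for H3-H4 (bond order 0.40), 1.53 Å for H3-C3 (0.45), 1.48 Å for C4-H4 (0.49). The barrier comes out as a 59.8 kcal/mol barrier at ωB97M-V/def2-TZVP//B3LYP-D3(BJ)/def2-SVP in the gas phase, in electronic energy, above the minimum at the reactant end of the path, beside a 57.0 kcal/mol barrier at B3LYP-D3(BJ)/def2-SVP in the gas phase, in electronic energy, above the minimum at the reactant end of the path. The blind forecast of 46.0 kcal/mol for the barrier in electronic energy above the minimum at the reactant end of the path at B3LYP-D3(BJ)/def2-SVP in the gas phase turned out 11.0 kcal/mol too low. For the place of the saddle point, the blind forecast that the transition state would be central holds: the three forming and breaking bonds have made 46% of their change in bond order at the transition state, on average: by that measure (under 40% early, over 60% late) it is central; where it lies on the way, in per cent of the stretch, is another measure.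

Do the three bonds change together or one after the other? H3-C3 reaches half of its change at 37% of the stretch of the path in which the bonds change, C4-H4 reaches half of its change at 39% of that stretch and H3-H4 reaches half of its change at 42% of that stretch. At the transition state, H3-C3 and C4-H4 are about equally far along. The blind forecast that the path would run in one stage holds: along the path the bonds change in one stage. As to the sequence, the forecast that H3-C3 would change before H3-H4 along the path has the numbers leaning in its favour: they put H3-C3 ahead, though not by enough on every measure for a firm call.

On the descent the bond to look at is H3-H4: the point at 90% of the stretch of the path in which the bonds change has an electronic energy at B3LYP-D3(BJ)/def2-SVP in the gas phase of 31.3 kcal/mol above the minimum at the reactant end of the path, with 0.77 Å for H3-H4 (bond order 0.91), 2.05 Å for H3-C3 (0.06), 2.01 Å for C4-H4 (0.06). The point at 90% of that stretch is not the path's end: its energy stands 18.5 kcal/mol above the minimum at the product end of the path. The step carries a reaction energy of 12.8 kcal/mol at B3LYP-D3(BJ)/def2-SVP in the gas phase, in electronic energy, between the minima at the two ends of the path. The forecaster's guess of a moderate driving force does not hold in electronic energy at this level: the step is uphill.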